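In `C[BH-:7](C)[O+:1]=[CH:8]Cc1ccc(F)cc1>>C[B:7](C)[O:1][CH2:8]Cc1ccc(F)cc1`, H7-C8 forms and B7-H7 breaks: the hydrogen named H7 passes from boron B7 to carbon C8, two atoms that are both bonded to O1. In the same step, C8-O1 drops to a single bond. One molecule goes in and one comes out, and the hydrogen moves within it. The reactant is the adduct of dimethylborane and an aldehyde, with boron and the carbonyl oxygen joined through B7-O1. As drawn, B7 carries two methyl groups and H7, and it has a formal negative charge. O1 has the formal positive charge and is drawn with a double bond to C8. Besides its bond to O1, C8 bears one hydrogen of its own and a methylene group. That methylene group carries a benzene ring, and a fluorine atom stands on this ring para to the methylene group. The product is neutral at every atom: C8 now bears two hydrogens, and B7 has three neighbours, all joined to it by single bonds.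

The numbers of 44 reactions of our own computing, each, as drawn, a hydride shift from boron to carbon in the Lewis adduct of a borane and a carbonyl compound, stand together on a card (a summary in numbers, counted over reactions of one class) of this reaction's class; these reactions all start from the adduct of an aldehyde whose formyl group stands on a CH2 group, and borane or dimethylborane, and have their barrier counted from that adduct, not from the free reactants. Measured from the minimum at the reactant end of the path, every barrier here is an electronic energy at ωB97M-V/def2-TZVP//B3LYP-D3(BJ)/def2-SVP in the gas phase. Eight of ten barriers of the card lie between 9.7 kcal/mol and 14.0 kcal/mol; the median is 12.6 kcal/mol. The card's test on itself: each member is left out in turn and given the median of the others; the mean absolute error is 1.6 kcal/mol, and 73% of the estimates lie within two kcal/mol. The estimate for this reaction is 12.6 kcal/mol: the median of the members beside it. Computed for this reaction itself, the barrier is 10.0 kcal/mol. Of the card's barriers eight in ten fill a range, and this one lies inside it. Estimate and calculation lie 2.6 kcal/mol apart, the estimate too high; on the mean the card errs by 1.6 kcal/mol, so this miss is the larger. At the saddle point, H7-C8: between 1.92 Å and 2.12 Å in eight of ten of the card's reactions, 2.05 Å by the card's estimate, 1.93 Å in the calculation; B7-H7: between 1.24 Å and 1.26 Å in eight of ten of the card's reactions, 1.25 Å by the card's estimate, 1.25 Å in the calculation.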